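`CO[C:1]1=[CH:7][CH:5]=[CH:8][S:6][C:2]1(C)C`

On the drawing, C2 carries two methyl groups and is bonded to S6, and its ring neighbour C1 carries a methoxy group: `CO[C:1]1=[CH:7][CH:5]=[CH:8][S:6][C:2]1(C)C>>CO[C:1](/[CH:7]=[CH:5]\[CH:8]=[S:6])=[C:2](C)C`. The step drawn here, read from left to right, is a six-electron ring opening of a 2H-thiopyran, in which the bond from sulfur to the saturated ring carbon breaks, to an open-chain thiocarbonyl compound with a cis middle double bond. The reactant is a six-membered ring of five carbons and one sulfur, and the ring atoms run C1, C7, C5, C8, S6, C2 and back to C1. Its two double bonds are C1-C7 and C5-C8, and C7, C5 and C8 each bear one hydrogen. S6 carries nothing beyond its two ring bonds, to C8 and C2. In the step, S6-C2 breaks and the ring opens at that point. C1-C7 drops to a single bond, and C5-C8 drops to a single bond. C7-C5 rises to a double bond, S6-C8 rises to a double bond, and C2-C1 rises to a double bond. In the product, sulfur is the terminal atom of the chain, double-bonded to C8, while C2 bears its two methyl groups and is double-bonded to C1, the carbon with the methoxy group. The geometries come from B3LYP-D3(BJ)/def2-SVP; the barriers, electronic energies in the gas phase, count from the reactant at its lowest located minimum. At B3LYP/def2-SVP this step's barrier is 27.9 kcal/mol, at B3LYP-D3(BJ)/def2-SVP 28.2 kcal/mol: a move by +0.3 kcal/mol. That move has a median of +0.1 kcal/mol in its class (290 steps computed alike) and runs from -0.1 kcal/mol to +0.5 kcal/mol in eight of ten: this step lies inside that span. In the median the class hardly moves, by +0.1 kcal/mol: what matters is the allowance; what carries over to a next step computed alike is the barrier at B3LYP/def2-SVP plus the class's median, with an allowance of 0.4 kcal/mol, as an estimate of the barrier at B3LYP-D3(BJ)/def2-SVP: eight of ten or more of the counted steps lay inside. Left as they are, this step's two barriers are 0.3 kcal/mol apart; adding the median gives 28.0 kcal/mol and leaves 0.2 kcal/mol: within the allowance. This step is one of the 290 steps counted. B3LYP-D3(BJ)/def2-SVP puts this step's barrier too low: on the same geometries ωB97M-V/def2-TZVP gives 37.4 kcal/mol.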